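In `O=[C:1]1[O:2][CH2:3][CH:5]=[CH:4][C@H:6]1c1ccncc1>>O=[C:1]=[O:2].c1cc(/[CH:6]=[CH:4]\[CH:5]=[CH2:3])ccn1`, the bonds that have to break are C6-C1 and C3-O2, and no bond forms between atoms that are separate in the reactant. The step drawn here, read from left to right, is a retro-hetero-Diels-Alder loss of carbon dioxide from a 3,6-dihydro-2-pyranone to a diene. The reactant is a six-membered cyclic ester. Its ring runs from the carbonyl carbon C1 through the ring oxygen O2 to the methylene carbon C3, on to the alkene carbons C5 and C4, which carry one hydrogen each, and through C6 back to C1. C1 bears an exocyclic carbonyl oxygen beside O2 and C6. C6 is the stereocentre of the ring: it carries one hydrogen and a pyridine ring, attached through the carbon para to the pyridine nitrogen. No bond of the pyridine ring changes. C6-C1 joins the carbon that bears the pyridine ring to the carbonyl carbon, and C3-O2 joins the methylene carbon to the ring oxygen. With both of these bonds gone, the ring is divided into two fragments: C1 with its two oxygens, and the chain of C3, C5, C4 and C6 with the pyridine ring. In the first fragment, O2-C1 rises to a double bond, and C1 now bears two double bonds to oxygen, as carbon dioxide. In the chain, C6-C4 rises to a double bond, C5-C3 rises to a double bond, and C4-C5 drops to a single bond. C3 is now a terminal methylene of the diene, and C6 is an alkene carbon that bears one hydrogen and the pyridine ring, with the pyridine ring and C5 drawn cis across C6-C4. B3LYP-D3(BJ)/def2-SVP, gas phase, for energies, geometries and harmonic frequencies alike; in this class one molecule passes through the saddle point, and both barriers count from the reactant at its lowest located minimum. Added here is the change in zero-point energy, the energy that a molecule's vibrations keep even at absolute zero. In electronic energy 41.1 kcal/mol, with zero-point energy 38.6 kcal/mol: this reaction's correction comes to -2.5 kcal/mol. In the 491 reactions counted for this class the median correction is -2.5 kcal/mol, four in five from -2.8 kcal/mol to -2.1 kcal/mol. What to try on a further reaction of the class: take off 2.5 kcal/mol, allow a margin of 0.4 kcal/mol; at least four cases in five stayed inside that. Here: 38.6 kcal/mol with the median correction, 38.6 kcal/mol by the calculation: 0.0 kcal/mol apart, inside the margin.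

How often such an estimate holds was counted on some computed cases of the class; for further cases it may hold less often.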